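Question: what happens, bond by bond, in the step `C[C:9](=O)[O:1][N-:2][C:3](=[O:4])[C:8]1(C#N)CCC1>>C[C:9](=O)[O-:1].N#C[C:8]1([N:2]=[C:3]=[O:4])CCC1`, and how high is its barrier?

The reactant contains a four-membered carbon ring. C8 belongs to that ring and bears the cyano group and the carbonyl carbon C3. C3 carries O4 and is bonded to N2, the atom with the formal negative charge. N2 is bonded to O1, and O1 is bonded to C9, the carbonyl carbon of an acetyl group. As drawn, from left to right, this step is a Lossen rearrangement of an O-acyl hydroxamate anion to an isocyanate and a carboxylate ion. On the product side, N2 stands on C8, and O1 has left with the acetyl group. One bond has to form, C8-N2, and two have to break, C8-C3 and N2-O1. C3-N2 gains double-bond character.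

For the analysis of the path, the bond orders are of Wiberg's kind, in the IAO basis and the charges are IAO charges, at B3LYP-D3(BJ)/ma-def2-SVP (with p functions on hydrogen). Do these changes come in one stage, and how far has each bond come at the transition state? Along the path the bonds change in one stage. The reactant has C8-C3 at 1.55 Å at the reactant end of the path and N2-O1 at 1.45 Å. The optimised saddle point has lengths of 2.08 Å for C8-N2 and 1.84 Å for C8-C3 and 2.10 Å for N2-O1 at the transition state. Of the two breaking bonds, N2-O1 has covered 69% of the way to its product bond order, and C8-C3 has covered 51% of the way to its product bond order. For the new bond, C8-N2 has covered 28% of the way to its product bond order. Along the path C8-N2 lags behind N2-O1. Where between reactant and product does this point lie? The three forming and breaking bonds have made 49% of their change in bond order on average at the transition state, and the transition state is central.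

Which atom takes up negative charge as the bond to N2 breaks? The computed charges give O1 with a charge of -0.28 e at the reactant end of the path and O1 with a charge of -0.57 e at the transition state.

How high is the step, and where does it end? For the energies, the setting, unless another is named: electronic energy, B3LYP-D3(BJ)/def2-TZVP//B3LYP-D3(BJ)/ma-def2-SVP (with p functions on hydrogen), a conductor-like polarizable continuum model of water, with a barrier measured from the reactant at its lowest located minimum; the geometries were optimised in that medium too. The calculation gives a barrier of 26.8 kcal/mol in electronic energy above the reactant at its lowest located minimum at B3LYP-D3(BJ)/def2-TZVP//B3LYP-D3(BJ)/ma-def2-SVP (with p functions on hydrogen) in a conductor-like polarizable continuum model of water. The computed step ends with a -25.6 kcal/mol reaction energy in electronic energy between the separate, relaxed molecules of the two sides at B3LYP-D3(BJ)/def2-TZVP//B3LYP-D3(BJ)/ma-def2-SVP (with p functions on hydrogen) in a conductor-like polarizable continuum model of water. B3LYP-D3(BJ)/def2-TZVP puts this step's barrier too low: on the same geometries ωB97M-V/def2-TZVP gives 34.7 kcal/mol.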